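`OC[C@:3]12[C@H](C3CC3)C[C@H:7]([N:9]=[N:4]1)[N:2]=[N:1]2`

C3 carries a hydroxymethyl group, and the ring carbon next to it carries a cyclopropyl group. C7 carries a hydrogen and is joined to a methylene. Two azo bridges, N1-N2 and N4-N9, span C3 and C7. The step as drawn is `OC[C@:3]12[C@H](C3CC3)C[C@H:7]([N:9]=[N:4]1)[N:2]=[N:1]2>>OC[C:3]1=[N:4][N:9]=[CH:7]C[C@H]1C1CC1.[N:2]#[N:1]`.

Which bonds change? C3-N1 and N2-C7 break, and N1 and N2 leave as dinitrogen. In the ring left behind, C3-N4 rises to a double bond, C7-N9 rises to a double bond, and N9-N4 drops to a single bond.

As drawn, from left to right, this step is a retro-Diels-Alder loss of dinitrogen from the bridged adduct of an azine and an alkene or allene.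

What would one expect from these structures? The forecaster judged that the bicyclic frame would make this step easy. It reasoned that the strong triple bond of dinitrogen would give the reaction its driving force. The forecaster argued that the second azo bridge would lower the transition state relative to a hydrocarbon analogue, since the electron flow would end in an azine. One would then expect an easy, downhill step. The forecaster concluded with a guess for the barrier and one for the reaction energy.

How high is the saddle point? What follows is electronic energy at ωB97M-V/def2-TZVP on geometries from B3LYP-D3(BJ)/def2-SVP in the gas phase, with each barrier counted from the reactant at its lowest located minimum, wherever nothing else is named. The calculation places it at a 13.7 kcal/mol barrier above the reactant at its lowest located minimum, in electronic energy at ωB97M-V/def2-TZVP//B3LYP-D3(BJ)/def2-SVP in the gas phase.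

The blind forecast of 14.0 kcal/mol for the barrier in electronic energy above the reactant at its lowest located minimum at ωB97M-V/def2-TZVP//B3LYP-D3(BJ)/def2-SVP in the gas phase proved 0.3 kcal/mol too high, which counts as a hit.

What happens when the kind of energy changes? The first stop on the ladder is an 11.7 kcal/mol barrier above the reactant at its lowest located minimum, in electronic energy with zero-point energy at ωB97M-V/def2-TZVP//B3LYP-D3(BJ)/def2-SVP in the gas phase. Enthalpy gives a 12.0 kcal/mol barrier above the reactant at its lowest located minimum, in enthalpy at ωB97M-V/def2-TZVP//B3LYP-D3(BJ)/def2-SVP in the gas phase.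

The free energy of activation is the difference in Gibbs free energy between the saddle point and the reactant, the quantity that enters the rate of the step. In its harmonic form, the calculation arrives at an 11.4 kcal/mol barrier above the reactant at its lowest located minimum, in free energy (harmonic, 1 atm) at ωB97M-V/def2-TZVP//B3LYP-D3(BJ)/def2-SVP in the gas phase. The treatment of low modes gives an 11.4 kcal/mol barrier above the reactant at its lowest located minimum, in free energy (low modes after Grimme, 1 atm) at ωB97M-V/def2-TZVP//B3LYP-D3(BJ)/def2-SVP in the gas phase. The other standard state gives an 11.4 kcal/mol barrier above the reactant at its lowest located minimum, in free energy (harmonic, 1 M) at ωB97M-V/def2-TZVP//B3LYP-D3(BJ)/def2-SVP in the gas phase, and with both changes the result is an 11.4 kcal/mol barrier above the reactant at its lowest located minimum, in free energy (low modes after Grimme, 1 M) at ωB97M-V/def2-TZVP//B3LYP-D3(BJ)/def2-SVP in the gas phase.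

What does the level of theory do to the same geometries? With the saddle point and the minima on both sides kept as optimised at B3LYP-D3(BJ)/def2-SVP, the barrier in electronic energy above the reactant at its lowest located minimum in the gas phase comes to 10.7 kcal/mol at B3LYP-D3(BJ)/def2-SVP, 9.2 kcal/mol at B3LYP-D3(BJ)/def2-TZVP, 13.2 kcal/mol at M06-2X/6-31G(d), 15.1 kcal/mol at ωB97X-D/def2-SVP and 13.7 kcal/mol at ωB97M-V/def2-TZVP.

Each of these can be set against the level of the geometries. For the first pairing, from B3LYP-D3(BJ)/def2-SVP to B3LYP-D3(BJ)/def2-TZVP//B3LYP-D3(BJ)/def2-SVP the barrier, counted from the reactant at its lowest located minimum, falls by 1.5 kcal/mol; both barriers are in electronic energy in the gas phase. For the second, from B3LYP-D3(BJ)/def2-SVP to M06-2X/6-31G(d)//B3LYP-D3(BJ)/def2-SVP the barrier, counted from the reactant at its lowest located minimum, rises by 2.5 kcal/mol; both barriers are in electronic energy in the gas phase. For the third, from B3LYP-D3(BJ)/def2-SVP to ωB97X-D/def2-SVP//B3LYP-D3(BJ)/def2-SVP the barrier, counted from the reactant at its lowest located minimum, rises by 4.4 kcal/mol; both barriers are in electronic energy in the gas phase.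

Where does the step lead? The path ends with a reaction energy of -35.2 kcal/mol between the minima at the two ends of the path, in electronic energy at ωB97M-V/def2-TZVP//B3LYP-D3(BJ)/def2-SVP in the gas phase. The geometry's own level gives a reaction energy of -33.1 kcal/mol between the minima at the two ends of the path, in electronic energy at B3LYP-D3(BJ)/def2-SVP in the gas phase. The separated products give a reaction energy of -35.5 kcal/mol between the separate, relaxed molecules of the two sides, in electronic energy at ωB97M-V/def2-TZVP//B3LYP-D3(BJ)/def2-SVP in the gas phase.

The blind forecast of -55.0 kcal/mol for the reaction energy in electronic energy between the separate, relaxed molecules of the two sides at ωB97M-V/def2-TZVP//B3LYP-D3(BJ)/def2-SVP in the gas phase proved 19.5 kcal/mol too low.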